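The starting ether, `c1cc(/[CH:6]=[CH:2]\[CH2:1][O:8][CH:5]=[CH2:3])ccn1`, is a chain of six reacting atoms that runs C3, C5, O8, C1, C2, C6. C3 is an unsubstituted methylene end of the vinyl group on oxygen. C1 is a methylene group bonded to O8. C6, at the other end of the chain, carries a pyridine ring, attached through the ring carbon opposite the nitrogen, and the double bond C2-C6 is drawn with the pyridyl group and C1 on the same side.

Which bonds must change? The product is `c1cc([C@H:6]([CH2:3][CH:5]=[O:8])[CH:2]=[CH2:1])ccn1`. C3-C6 forms and O8-C1 breaks. Around them C5-O8 rises to a double bond, which gives the aldehyde, and C1-C2 rises to a double bond, which gives the terminal vinyl group. C3-C5 drops to a single bond, and C2-C6 drops to a single bond. C6 becomes a stereocentre that bears the pyridyl group.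

Where is the fork? The reacting atoms form a ring of six atoms at the transition state, and that ring was located in two shapes, chair and boat. Both paths change the same bonds and both end in the same product, so they differ only in the shape of the ring.

What would one expect from the structures alone? The forecaster reasoned that an open-chain ether of this kind should normally go through the chair, since the boat would suffer eclipsing across the ring. The forecaster argued that the geometry of the double bond would force the pyridyl group on C6 into a pseudoaxial place in the chair, and that this would raise the chair barrier. It reasoned that the same group could sit more comfortably in the boat. The forecaster judged that these effects would narrow the usual preference. The forecaster expected that the chair path would still have the lower barrier, though only by a slim margin.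

For the energies a convention is needed: what follows is electronic energy at ωB97M-V/def2-TZVP on geometries from B3LYP-D3(BJ)/def2-SVP in the gas phase wherever nothing else is named, with each barrier counted from the reactant at its lowest located minimum. On the order of the two barriers, the blind forecast that the chair path would have the lower barrier holds: the barrier in electronic energy above the reactant at its lowest located minimum at ωB97M-V/def2-TZVP//B3LYP-D3(BJ)/def2-SVP in the gas phase on the boat path, 40.8 kcal/mol, is higher than that on the chair path, 36.0 kcal/mol. As to the size of the difference, the blind forecast of 2.0 kcal/mol for the gap by which the chair path would lie below the other, both barriers taken in electronic energy above the reactant at its lowest located minimum at ωB97M-V/def2-TZVP//B3LYP-D3(BJ)/def2-SVP in the gas phase, came out 2.8 kcal/mol too small.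

How do the two paths stand to each other in the calculation? The barrier in electronic energy above the reactant at its lowest located minimum at ωB97M-V/def2-TZVP//B3LYP-D3(BJ)/def2-SVP in the gas phase of the boat path lies 4.8 kcal/mol above that of the chair path. By that count the chair path is favoured over the boat path, of the paths computed.

Does the destination tell the paths apart? Both end in the same aldehyde, and the reaction energy in electronic energy between the separate, relaxed molecules of the two sides at ωB97M-V/def2-TZVP//B3LYP-D3(BJ)/def2-SVP in the gas phase on the chair path, -15.9 kcal/mol, and that on the boat path, -15.9 kcal/mol, are about the same.

What do the two saddle points look like from inside? Here the charges are IAO charges and the bond orders are of Wiberg's kind, in the IAO basis, at B3LYP-D3(BJ)/def2-SVP. On the place along the path, the transition state is central in both paths. In the chair ring, at the chair transition state, C3-C6 is less advanced than O8-C1. In the boat ring, at the boat transition state, O8-C1 is further along than C3-C6. Across the two rings, the two paths are about the same in the share of its change in bond order that C3-C6 has made, the share of its change in bond order that O8-C1 has made, the charge on O8, the charge on C1 and the charge on C6, all at the transition state.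

Which atom shows a difference? It is the methylene end of the vinyl group: the charge on C3 at the chair transition state, -0.31 e, is more positive than that at the boat transition state, -0.34 e.

How does the comparison look at the level of the geometries themselves? There the barrier in electronic energy above the reactant at its lowest located minimum at B3LYP-D3(BJ)/def2-SVP in the gas phase on the boat path, 33.9 kcal/mol, is higher than that on the chair path, 30.4 kcal/mol.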